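`C/[CH:4]=[N:6]\O.N/[N:2]=[CH:7]/N>>C[CH:4]1[N:6](O)[CH:7](N)[N:2]1N` is the first reaction, and `C[CH:1]=[O:3].CC(C)[C:8]#[CH:5]>>CC(C)/[CH:8]=[CH:5]/[O+:3]=[C-:1]/C` is the second reaction.

Which barrier stands higher in electronic energy, that of the oxime closing a four-membered ring with the amidrazone or that of the aldehyde adding across the alkyne with a shift of hydrogen, and what lies between the two in free energy?

The first reaction starts from the oxime `C/[CH:4]=[N:6]\O`. Its carbon C4 bears a methyl group and a hydrogen, and a double bond ties C4 to N6, which bears the hydroxyl group. The partner is the amidrazone `N/[N:2]=[CH:7]/N`. Here C7 bears an amino group and a hydrogen, a double bond ties C7 to N2, and N2 bears an amino group of its own. Each starting molecule brings one carbon-nitrogen double bond, with a carbon end and a nitrogen end.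

The carbon end of each double bond meets the nitrogen end of the other. C4-N2 forms, and N6-C7 forms. C4-N6 drops to a single bond, and C7-N2 drops to a single bond. The product `C[CH:4]1[N:6](O)[CH:7](N)[N:2]1N` is a four-membered ring with the atoms in the order C4, N6, C7, N2, carbon and nitrogen alternating around it. At the transition state the reacting atoms form a ring of four atoms.

Outside the ring, each substituent stays where it was drawn: the methyl group on C4, the hydroxyl group on N6, and an amino group on each of C7 and N2. Each ring atom keeps its old neighbours and gains one new one. Every hydrogen also stays on its atom: those of the methyl group, the hydroxyl group and the two amino groups, and the one each on C4 and C7. What is there at the end that was absent at the start is the ring itself, with N6 and N2 each joined to three atoms other than hydrogen.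

The second reaction starts from the aldehyde `C[CH:1]=[O:3]`. C1 bears a methyl group and H1, and a double bond ties C1 to O3. The partner is the terminal alkyne `CC(C)[C:8]#[CH:5]`, in which a triple bond joins C8, bearing the isopropyl group, to C5, bearing the terminal hydrogen.

Here a hydrogen changes places. C1-H1 breaks, and C8-H1 forms. C5-O3 forms too, tying the aldehyde oxygen to the alkyne carbon that holds the terminal hydrogen. At the transition state the reacting atoms C1, H1, C8, C5 and O3 form a ring of five atoms.

The product `CC(C)/[CH:8]=[CH:5]/[O+:3]=[C-:1]/C` is an open chain. C8-C5, a triple bond in the alkyne, is drawn as a double bond there, with the isopropyl group and the former H1 on C8, and O3 and the terminal hydrogen on C5. O3 now stands between two carbons, C1 and C5. C1 keeps its methyl group and holds no hydrogen. The drawing puts a formal positive charge on O3 and a formal negative charge on C1.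

The drawings show some likeness. Each reaction forms two bonds, and in each one of these ties a carbon of one starting molecule to a heteroatom of the other. They also part in plain ways. The first reaction ends in a ring with no formal charges, and its atoms are carbon, nitrogen and oxygen. The second reaction ends in a chain with two formal charges, and its heavy atoms are carbon and oxygen.

Side by side, one or more of the bonds that form or break in the second reaction end at a hydrogen atom, in the first reaction none does; both start from two molecules and end as one; the two are paired because their electronic barriers lie within 5.0 kcal/mol, their heavy atoms within three, they share no molecule and are not of one class.

The level is ωB97M-V/def2-TZVP on geometries from B3LYP-D3(BJ)/def2-SVP in the gas phase throughout; each barrier is counted from the separated molecules. A frequency calculation at B3LYP-D3(BJ)/def2-SVP gives the zero-point and thermal terms; the temperature is 298.15 K.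

The first reaction's barrier in kcal/mol: electronic energy 48.9; with zero-point energy 50.6; enthalpy 49.5; free energy (harmonic, 1 atm) 63.8; free energy (low modes after Grimme, 1 M) 61.7. For the second reaction, in kcal/mol: 51.8 in electronic energy, 51.0 with zero-point energy, 50.3 as an enthalpy, 62.6 as a free energy (harmonic, 1 atm), 61.3 as a free energy (low modes after Grimme, 1 M).

Moving the standard state from 1 atm to 1 M lowers both free-energy barriers by 1.9 kcal/mol at 298.15 K (RT ln 24.46): in each reaction two molecules become one saddle point. What is left of the last step once the standard state is set aside, -0.2 in the first reaction and +0.6 kcal/mol in the second, is the low modes' treatment after Grimme.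

The second reaction's barrier is the higher by 2.9 kcal/mol in electronic energy; in free energy (low modes after Grimme, 1 M) no more than 1.0 kcal/mol lies between the two. Step by step, the first reaction's barrier less the second's changes by +2.5 with zero-point energy, by -0.4 on the way to enthalpy, by +2.0 on the way to free energy and by -0.8 kcal/mol in the last step: together +3.3 kcal/mol, from -2.9 kcal/mol in electronic energy to +0.4 kcal/mol in free energy (low modes after Grimme, 1 M); a plus raises the first reaction's barrier against the second's. Of the four steps zero-point energy moves the gap most; that step leads in 57 of every 100 pairs of this kind (a hydrogen at the changing bonds in one reaction alone; both from two molecules to one) chosen as this one is, computed alike, in which one step leads at all; what zero-point energy gives, the last step takes back in part. With zero-point energy the second reaction's barrier changes by -0.8 and the first reaction's by +1.7 kcal/mol: the lower step is the second reaction's.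

In the second reaction, C1-H1 is the bond of the aldehyde group, on the carbon that also bears the methyl group and the double bond to O3.

As drawn, the first reaction starts with ten bonds to hydrogen, the second with twelve. The first reaction has ten modes above 2,500 cm-1 in the two separate molecules and ten at the saddle point; the second has twelve and eleven; in both the first count equals the number of bonds to hydrogen atoms; C1-H1, the one bond to hydrogen that breaks in the second reaction, stands beside one such mode that is missing at its saddle point; the first reaction has no bond to hydrogen that breaks and keeps every such mode. Of the two zero-point steps the modes above 2,500 cm-1 give +0.1 in the first reaction and -4.4 kcal/mol in the second, the lower in the second reaction; all other modes together give +1.6 in the first and +3.6 kcal/mol in the second.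

In this pair, as in 67 of 100 of its kind, the lower zero-point step is that of the reaction with a hydrogen among the atoms whose bonds form or break; here every pair of the kind is counted, whichever step leads, and only the two zero-point steps are compared. The modes above 2,500 cm-1 are the stretches of the bonds to hydrogen; in the second reaction the hydrogen whose bond breaks has no such stretch at the saddle point, and that stretch's zero-point energy comes off the barrier; of the gap of 4.5 kcal/mol that the modes above 2,500 cm-1 put between the two zero-point steps, all other modes together close 2.0 kcal/mol again.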